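`O=[C:8]=[CH:5]Br.CN(C)c1ccc([CH:9]=[O:7])cc1>>CN(C)c1ccc([C@@H:9]2[C@H:5](Br)[C:8](=O)[O:7]2)cc1`

`O=[C:8]=[CH:5]Br.Fc1ccc([CH:9]=[O:7])cc1>>O=[C:8]1[C@@H:5](Br)[C@@H:9](c2ccc(F)cc2)[O:7]1`

Each of the two reactions drawn here, read from left to right, is a [2+2] cycloaddition of a ketene with a carbonyl compound to a beta-lactone.

Same in both reactions: the ketene partner, bromoketene. Its central carbon C8 is double-bonded to the terminal oxygen and to C5, and C5 carries the bromine and one hydrogen. The other partner is an aldehyde in each case, with C9 double-bonded to O7 and carrying one hydrogen and a benzene ring.

The bond changes are also shared. Two bonds form, C5-C9 and C8-O7. C5-C8 drops to a single bond, C9-O7 drops to a single bond, and no bond is drawn as breaking. That closes a four-membered ring of C5, C9, O7 and C8.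

The one thing changed is the aryl group on C9, an atom that gains a bond. The ring itself is attached directly to that reacting atom, but the actual difference is further off, at the ring carbon opposite the one bonded to C9. In the 4-(dimethylamino)phenyl member, that position holds a nitrogen bearing two methyl groups. In the 4-fluorophenyl member, it holds a fluorine atom.

Each product is a beta-lactone. C8 is its ring carbonyl carbon and is bonded to the ring oxygen O7. C5 carries the bromine, and C9 carries the aryl group of its member.

The two barriers have one kind of zero: the separated molecules; the geometries come from the gas phase for both media; electronic energy and the level B3LYP-D3(BJ)/def2-SVP hold for every barrier here; gaps of 1.0 kcal/mol or less are left uncalled.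

The 4-(dimethylamino)phenyl member comes to a barrier of 11.2 kcal/mol in the gas phase, the 4-fluorophenyl member to one of 13.9 kcal/mol; between the two lies a gap of 2.7 kcal/mol, the 4-(dimethylamino)phenyl member being the lower.

For the 4-(dimethylamino)phenyl member the barrier in a conductor-like polarizable continuum model of toluene is 9.9 kcal/mol, for the 4-fluorophenyl member it is 13.8 kcal/mol, a gap of 3.9 kcal/mol with the 4-(dimethylamino)phenyl member as the lower.

The change from the gas phase to the conductor-like model of toluene moves the 4-(dimethylamino)phenyl member's barrier by -1.3 kcal/mol and the 4-fluorophenyl member's by -0.1 kcal/mol; with its sign, as the 4-fluorophenyl member's barrier less the 4-(dimethylamino)phenyl member's, the gap reads +2.7 kcal/mol and then +3.9 kcal/mol: a move of 1.2 kcal/mol.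

Among 458 counted pairs that 356 reactions of the class form, a single barrier moves by a median of 0.5 kcal/mol, the gap of a pair by a median of 0.3 kcal/mol, signs left aside; eight of ten gaps keep within 0.7 kcal/mol; among the 335 pairs with a called gap in the gas phase the order is the same in the conductor-like model of toluene for 318, the other way round for none and too close to call for 17; the count holds this pair too.

Should a further pair of this class come up, the gap in the conductor-like model of toluene is usually found within 0.7 kcal/mol of the gap in the gas phase; a single barrier moves further, though by less than twice as much: 0.5 kcal/mol in the median against 0.3 kcal/mol; how true the continuum model is lies outside these numbers.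

This pair's gap moves by 1.2 kcal/mol, beyond the 0.7 kcal/mol that eight of ten keep; the order of the two holds, with the 4-(dimethylamino)phenyl member the lower in the gas phase as in the conductor-like model of toluene.

How often such an estimate holds was counted on some computed cases of the class; for further cases it may hold less often.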